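In `O=[N+]([O-])c1cc[nH:3][c:8](=[O:7])c1` the ring nitrogen N3 carries the hydrogen H3, and its ring neighbour C8 carries the oxygen O7. The nitro group stands on a ring carbon bonded to neither N3 nor C8. The partner `[OH2:9]` carries H9 on O9. The reaction as drawn is `O=[N+]([O-])c1cc[nH:3][c:8](=[O:7])c1.[OH2:9]>>O=[N+]([O-])c1cc[n:3][c:8]([OH:7])c1.[OH2:9]`.

As drawn, from left to right, this step is a tautomerisation by a 1,3-proton shift over one relay molecule.

Which bonds change? H3-O9 forms and O7-H9 forms. H3-N3 breaks and O9-H9 breaks. C8-O7 drops to a single bond. The drawn product has the former H9 on O7 and no hydrogen on N3.

How high is the climb to the saddle point? One saddle point can carry several correct barriers, so the question has two parts: in which kind of energy is the height quoted, and from which zero is it counted? The convention comes first: barriers are counted from the separated molecules; unless something else is named they are given in electronic energy, in a conductor-like polarizable continuum model of water, at ωB97M-V/def2-TZVP//B3LYP-D3(BJ)/ma-def2-SVP (with p functions on hydrogen); the geometries were optimised in that medium too. This step has an 11.2 kcal/mol barrier in electronic energy above the separated molecules at ωB97M-V/def2-TZVP//B3LYP-D3(BJ)/ma-def2-SVP (with p functions on hydrogen) in a conductor-like polarizable continuum model of water.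

What happens to that height as the kind of energy changes? Zero-point energy comes in next, and the step shows a 9.2 kcal/mol barrier in electronic energy with zero-point energy above the separated molecules at ωB97M-V/def2-TZVP//B3LYP-D3(BJ)/ma-def2-SVP (with p functions on hydrogen) in a conductor-like polarizable continuum model of water. Enthalpy brings a 7.8 kcal/mol barrier in enthalpy above the separated molecules at ωB97M-V/def2-TZVP//B3LYP-D3(BJ)/ma-def2-SVP (with p functions on hydrogen) in a conductor-like polarizable continuum model of water.

And the free energy? The free energy of activation is the difference in Gibbs free energy between the saddle point and the starting state, the quantity that enters the rate constant of transition-state theory. For this step the calculation finds an 18.9 kcal/mol barrier in free energy (harmonic, 1 atm) above the separated molecules at ωB97M-V/def2-TZVP//B3LYP-D3(BJ)/ma-def2-SVP (with p functions on hydrogen) in a conductor-like polarizable continuum model of water.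

How are the low modes treated? That choice comes next, and the step then has a 19.2 kcal/mol barrier in free energy (low modes after Grimme, 1 atm) above the separated molecules at ωB97M-V/def2-TZVP//B3LYP-D3(BJ)/ma-def2-SVP (with p functions on hydrogen) in a conductor-like polarizable continuum model of water.

Which standard state applies? One value for the step is a 17.0 kcal/mol barrier in free energy (harmonic, 1 M) above the separated molecules at ωB97M-V/def2-TZVP//B3LYP-D3(BJ)/ma-def2-SVP (with p functions on hydrogen) in a conductor-like polarizable continuum model of water. Beside it stands a 17.3 kcal/mol barrier in free energy (low modes after Grimme, 1 M) above the separated molecules at ωB97M-V/def2-TZVP//B3LYP-D3(BJ)/ma-def2-SVP (with p functions on hydrogen) in a conductor-like polarizable continuum model of water.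

Each barrier so far starts from the separated molecules. What happens when the count starts from the complex that the two partners form? From that zero the step has a 16.5 kcal/mol barrier in electronic energy above the complex of the two partners at ωB97M-V/def2-TZVP//B3LYP-D3(BJ)/ma-def2-SVP (with p functions on hydrogen) in a conductor-like polarizable continuum model of water. The free-energy count from the complex brings a 14.0 kcal/mol barrier in free energy (harmonic, 1 M) above the complex of the two partners at ωB97M-V/def2-TZVP//B3LYP-D3(BJ)/ma-def2-SVP (with p functions on hydrogen) in a conductor-like polarizable continuum model of water.

How far apart do the two zeros lie? Counted from the complex of the two partners the barrier in electronic energy at B3LYP-D3(BJ)/ma-def2-SVP (with p functions on hydrogen) in a conductor-like polarizable continuum model of water is 5.6 kcal/mol higher than counted from the separated molecules. One caution: in a basis of this size each partner borrows the other's basis functions once the two are close, which lowers the complex and the transition state by a few kcal/mol against the separated molecules (basis-set superposition).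

Where does the step lead? The path ends with a reaction energy of 4.6 kcal/mol in electronic energy between the minima at the two ends of the path at B3LYP-D3(BJ)/ma-def2-SVP (with p functions on hydrogen) in a conductor-like polarizable continuum model of water. The step shows a reaction energy of 2.9 kcal/mol in electronic energy between the minima at the two ends of the path at ωB97M-V/def2-TZVP//B3LYP-D3(BJ)/ma-def2-SVP (with p functions on hydrogen) in a conductor-like polarizable continuum model of water.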